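`C/[CH:3]=[C:8](/N)[C:4](=[O:6])[NH:7]C`

Start with what sits around the reacting atoms. C3 carries a methyl group and one hydrogen and is double-bonded to C8. C8 carries an unlabelled amino group and is joined to the carbonyl carbon C4. C4 bears O6 and the amide nitrogen N7, and N7 carries a methyl group and one hydrogen. The whole step, labelled: `C/[CH:3]=[C:8](/N)[C:4](=[O:6])[NH:7]C>>C[C@@H:3]([C:8](N)=[C:4]=[O:6])[NH:7]C`. Steps of two public data sets, computed anew, with the same pattern of forming, breaking and order-changing bonds between the same elements make up its class.

The reactant is a neutral open-chain secondary amide with a carbon-carbon double bond next to its carbonyl group, and the product is a neutral open-chain ketene. The methylamino group moves from the carbonyl carbon to the other end of the double bond: N7-C3 forms and N7-C4 breaks, the one bond formed and the one broken in this step. In the same step C8-C3 drops to a single bond and C4-C8 rises to a double bond. O6 is drawn double-bonded to C4 on both sides of the arrow. No hydrogen changes its atom: the hydrogen on C3 stays there, and so does the hydrogen on N7. The two methyl groups and the amino group on C8 are bystanders as drawn. At the saddle point N7, C3, C8 and C4 make up a four-membered ring, and O6 stands outside that ring. New in the product are the cumulated chain C8, C4, O6 and an amine nitrogen on C3, which is now a stereocentre bearing methyl, hydrogen, N7 and C8.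

Electronic energies in the gas phase, barriers from the minimum at the reactant end of the path; both levels on geometries from B3LYP-D3(BJ)/def2-SVP. This step's barrier is 61.1 kcal/mol at B3LYP/def2-SVP and 61.4 kcal/mol at B3LYP-D3(BJ)/def2-SVP: it moves by +0.3 kcal/mol. Eight of ten of the 181 steps of its class computed alike show a move between -1.1 kcal/mol and +0.1 kcal/mol, with a median of -0.4 kcal/mol: this step lies over the upper end of that span. The class's median move, -0.4 kcal/mol, is small: what counts on a next step of this class computed alike is the allowance: the barrier at B3LYP/def2-SVP with the median added came within 0.7 kcal/mol of the barrier at B3LYP-D3(BJ)/def2-SVP in eight of ten or more of these steps. This step's own sum, 60.7 kcal/mol, misses its barrier at B3LYP-D3(BJ)/def2-SVP by 0.7 kcal/mol: within the allowance; that allowance is the span's longer side: a step can lie beyond the nearer end of the span and within the allowance; taken as it is, the barrier at B3LYP/def2-SVP misses that at B3LYP-D3(BJ)/def2-SVP by 0.3 kcal/mol; this step is one of the 181 steps counted.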